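How high is the barrier of the step `C[CH:8](C)[CH:3](O)[CH2:5]C[C:9](N)=[CH2:1]>>C[C:8](C)=[CH:3]O.N[C:9]1([CH3:1])C[CH2:5]1`, and what does its transition state look like?

The forecaster pictured a six-centre group transfer in which C1 would take H8 from C8 while C9 would bond to C5. The drawing of `[CH2:1]=[C:9](N)C[CH2:5][CH:3](O)[CH:8](C)C` has an amino group and a terminal methylene C1 on C9, a hydroxyl group on C3, and two methyl groups and H8 on C8. C3 is joined to C5, and one further methylene links C5 to C9. The products are `C[C:8](C)=[CH:3]O` and `[CH3:1][C:9]1(N)C[CH2:5]1`. Across the step C1-H8 and C9-C5 form, H8-C8 and C5-C3 break, C8-C3 rises to a double bond and C9-C1 drops to a single bond. The reacting atoms H8, C8, C3, C5, C9 and C1 make a ring of six atoms.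

The forecaster reasoned that cleaving an unactivated carbon-carbon sigma bond would be costly and that closing a three-membered ring would add to the cost. It expected the step to be uphill overall. Bringing C9 onto C5 while C5 was still attached to C3 should also demand a bent transition state. The forecaster expected some help: the amino group should make C1 a willing acceptor of H8, the tertiary hydrogen should be weakly held, and the hydroxyl group should stabilise the new double bond. The forecaster concluded that these aids would fall short of the cost, and it guessed the barrier from that balance. The forecaster reasoned that an uphill step should have a late transition state, with C5-C3 substantially stretched and C9-C5 on its way. It expected H8 to be shared between the two carbons at a typical distance for such a hydrogen, a little closer to C1 than to C8.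

Energy comes first: barriers are counted from the minimum at the reactant end of the path; unless something else is named they are given in electronic energy, in the gas phase, at ωB97M-V/def2-TZVP//B3LYP-D3(BJ)/def2-SVP. The calculation gives a 96.9 kcal/mol barrier in electronic energy above the minimum at the reactant end of the path at ωB97M-V/def2-TZVP//B3LYP-D3(BJ)/def2-SVP in the gas phase. The blind forecast of 60.0 kcal/mol for the barrier in electronic energy above the minimum at the reactant end of the path at ωB97M-V/def2-TZVP//B3LYP-D3(BJ)/def2-SVP in the gas phase came out 36.9 kcal/mol too low. Between the two ends of the step stands a reaction energy of 27.6 kcal/mol in electronic energy between the minima at the two ends of the path at ωB97M-V/def2-TZVP//B3LYP-D3(BJ)/def2-SVP in the gas phase.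

The top of the path is a true saddle, with a single imaginary frequency of 561i cm-1. In that mode, H8-C8 makes up 58% of the stretching of the four forming and breaking bonds in the imaginary mode, and C5-C3 makes up 21% of the stretching of the four forming and breaking bonds in the imaginary mode.

The geometry comes next, starting with the hydrogen in transit. On its forming side stand a C1-H8 distance of 1.10 Å at the product end of the path and a C1-H8 distance of 1.18 Å at the transition state. The forecast of 1.38 Å for C1-H8 came out 0.20 Å too long. On its breaking side stand an H8-C8 distance of 1.10 Å at the reactant end of the path and an H8-C8 distance of 1.72 Å at the transition state. The forecast of 1.40 Å for H8-C8 came out 0.32 Å too short. The carbon frame has, for its breaking bond, a C5-C3 distance of 1.54 Å at the reactant end of the path and a C5-C3 distance of 2.10 Å at the transition state. Its ring bond has a C9-C5 distance of 1.52 Å at the product end of the path and a C9-C5 distance of 2.21 Å at the transition state.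

How far has each bond come? For this question, by bond order is meant the Wiberg bond order in the IAO basis, by charge the IAO charge, at B3LYP-D3(BJ)/def2-SVP. Around the hydrogen the optimised structure has C1-H8 with a bond order of 0.73 at the transition state and H8-C8 with a bond order of 0.19. In the carbon frame it has C9-C5 with a bond order of 0.27 and C5-C3 with a bond order of 0.51. The two bonds that change in order have C8-C3 with a bond order of 1.37 and C9-C1 with a bond order of 1.17. At one end of the ring bond stand -0.23 e on C5 at the reactant end of the path and -0.35 e on C5 at the transition state. At its other end stand 0.13 e on C9 at the reactant end of the path and 0.21 e on C9 at the transition state.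

In terms of progress, C1-H8 stands at 76% of its change in bond order, and H8-C8 stands at 80% of its change in bond order. In the carbon frame, C9-C5 stands at 28% of its change in bond order, and C5-C3 stands at 49% of its change in bond order. H8-C8 and C1-H8 are about equally far along at the transition state, and at the transition state, C9-C5 is less advanced than C5-C3. The four forming and breaking bonds have made 58% of their change in bond order on average at the transition state. The blind forecast that the transition state would be late does not hold: the transition state is central.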